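Let us read the changing bonds straight off the drawing: `[H]/N=[CH:3]\[CH:6]=O.C/[CH:5]=[CH:9]\N>>[H]/N=[CH:3]\[C@@H:5](C)[C@@H:9](N)[CH:6]=O`. One molecule carries an imine carbon joined directly to an aldehyde carbon; the other is an alkene with a methyl group at one end and an amino group at the other. Two bonds form, C9-C6 and C5-C3, and C6-C3 breaks; C9-C5 drops to a single bond. To fix our names, partner A is `[H]/N=[CH:3]\[CH:6]=O`, which bears C3 and C6, and partner B is `C/[CH:5]=[CH:9]\N`, which bears C5 and C9. In the calculation, where the path begins, the two partners lie side by side in one complex.

In e, and in the order reactant end of the path, transition state, product end, the labelled atoms bear these IAO charges, at B3LYP-D3(BJ)/def2-SVP: C6 0.23, 0.18, 0.26; C3 0.00, -0.02, 0.05; C5 -0.21, 0.01, -0.13; C9 -0.05, -0.06, -0.04. C5 is the alkene carbon that bears the methyl group, and at the transition state C5 is more positive than at the reactant end of the path, by 0.22 e, and than at the product end, by 0.14 e. Summed without regard to sign, the charge on the labelled atoms is smaller at the transition state than at either end of the path. For the enamine molecule that holds C5 and C9, we see that partner B as a whole bears a net charge of +0.25 e at the transition state: it has given up that much negative charge to the other partner.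

The Wiberg bond orders (IAO basis, at B3LYP-D3(BJ)/def2-SVP) of the bonds that change, again at the reactant end of the path, the transition state and the product end: C9-C6 0.01, 0.69, 0.96; C5-C3 0.00, 0.25, 0.99; C6-C3 1.00, 0.62, 0.00; C9-C5 1.80, 1.15, 0.96. C9-C6 joins the amino-bearing carbon to the aldehyde carbon, C5-C3 joins the methyl-bearing carbon to the imine carbon, and among the bonds that form or break the one furthest along at the transition state is C9-C6, which forms, at 72% of its change in bond order; the one least far along is C5-C3, which forms, at 25%. Added up over the changing bonds that end at one atom, the Wiberg orders at the reactant end of the path, at the transition state and at the product end come to: C5 (C5-C3 and C9-C5): 1.80, 1.40, 1.95, lowest at the transition state. Where a labelled carbon or hydrogen atom with two or more changing bonds is more positive at the transition state than at either end of the path, the sum of these bonds' orders is lowest at the transition state, by 0.10 or more against both ends, in 84 of every 100 such atoms in the steps computed for this set as this one was, neither lowest nor highest by that much in 15, and highest in 1; C5 belongs to the 84 with the lowest sum at the transition state. With the four reacting carbons C3, C5, C9 and C6 set in a ring of four atoms at the transition state, the computed climb comes out as a barrier of 60.5 kcal/mol in electronic energy above the separated molecules at ωB97M-V/def2-TZVP//B3LYP-D3(BJ)/def2-SVP in the gas phase.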